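The formyl member is `COC(=O)[N-:2][N+:6](C)=[CH2:7].C[C:1](C=O)=[CH2:3]>>COC(=O)[N:2]1[N:6](C)[CH2:7][CH2:3][C@:1]1(C)C=O` and the acetyl member is `COC(=O)[N-:2][N+:6](C)=[CH2:7].CC(=O)[C:1](C)=[CH2:3]>>COC(=O)[N:2]1[N:6](C)[CH2:7][CH2:3][C@:1]1(C)C(C)=O`.

The pair shown is made of two reactions of a single class: each time, from left to right as drawn, a 1,3-dipolar cycloaddition of an azomethine imine to an alkene.

One group is swapped between the two: where the formyl member has a formyl group, the acetyl member has an acetyl group. Each left-hand side holds two molecules. One is the azomethine imine, the same in both members: N2 carries a negative charge and the methoxycarbonyl group, N6 carries a positive charge and a methyl group, and C7 is a methylene end double-bonded to N6. The other is the alkene, with a methylene end at C3 double-bonded to C1, and C1 carrying a methyl group and the swapped group. Each right-hand side holds a single molecule, a five-membered ring of N2, N6, C7, C3 and C1 with no formal charges. Two bonds form in each member, C7-C3 and N2-C1. C7-N6 drops to a single bond, and C3-C1 drops to a single bond. The swapped group sits directly on C1 on both sides of each reaction, so it stands on an atom whose bonds change. On the right-hand side C1 is a ring carbon and a stereocentre as drawn.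

Lower means more negative or less positive, and a lower member is named only where the two differ by more than 1.0 kcal/mol; what is compared throughout is the electronic reaction energy in the gas phase; for both members the reaction energy is taken between the separate, relaxed molecules of the two sides, right-hand side less left-hand side; structures are not part of the comparison: reactants and products are those optimised at B3LYP-D3(BJ)/def2-SVP for both levels.

At B3LYP/def2-SVP the formyl member shows a reaction energy of -36.8 kcal/mol, the acetyl member one of -38.6 kcal/mol; the acetyl member's reaction energy is the lower of the two, by 1.8 kcal/mol.

At B3LYP-D3(BJ)/def2-SVP the reaction energy of the formyl member is -46.2 kcal/mol and that of the acetyl member -49.3 kcal/mol; the acetyl member's reaction energy is the lower of the two, by 3.1 kcal/mol.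

The difference, the acetyl member's reaction energy less the formyl member's, is itself a reaction energy: that of a formal exchange, the acetyl member's reaction run forwards and the formyl member's run backwards.

The formyl member's reaction energy shifts by -9.4 kcal/mol between B3LYP/def2-SVP and B3LYP-D3(BJ)/def2-SVP; the acetyl member's shifts by -10.7 kcal/mol; with its sign, the difference is -1.8 kcal/mol before and -3.1 kcal/mol after the change, 1.3 kcal/mol apart.

For 288 counted pairs from 303 reactions of the class, signs aside, the median is 8.4 kcal/mol for a reaction energy's shift and 0.7 kcal/mol for a difference's change, and 1.4 kcal/mol bounds the change in eight pairs out of ten; ranking is possible at B3LYP/def2-SVP for 199 pairs: at B3LYP-D3(BJ)/def2-SVP the ranking comes out the same in 174, opposite in 2, too close to call in 23; this pair was itself counted for the class.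

Looking ahead to the next pair of this class, no correction is applied: the difference at B3LYP/def2-SVP is taken over at B3LYP-D3(BJ)/def2-SVP, and eight times out of ten that misses by 1.4 kcal/mol or less; in 174 of the 199 ranked pairs the lower member stays the same; for a single reaction energy the median shift is 8.4 kcal/mol: at least twice a difference's 0.7 kcal/mol; what is measured is the change of level, not the error of either level.

Carried over unchanged, this pair's difference would be off by 1.3 kcal/mol, within the 1.4 kcal/mol allowed; at B3LYP/def2-SVP as at B3LYP-D3(BJ)/def2-SVP, the lower reaction energy belongs to the acetyl member.

How often such an estimate holds was counted on some computed cases of the class; for further cases it may hold less often.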